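`COc1cccc([C:7]2=[CH:2][CH2:9][S:6][CH:8]=[CH:4]2)c1`

Which bonds have to be made and broken, among S6-C9, S6-C8, C9-C2, C7-C4, C2-C7 and C4-C8, on the way across `COc1cccc([C:7]2=[CH:2][CH2:9][S:6][CH:8]=[CH:4]2)c1>>COc1cccc(/[C:7]([CH:2]=[CH2:9])=[CH:4]/[CH:8]=[S:6])c1`?

As drawn, from left to right, this step is a six-electron ring opening of a 2H-thiopyran, in which the bond from sulfur to the saturated ring carbon breaks, to an open-chain thiocarbonyl compound with a cis middle double bond.

What is the molecule on the left? It is a six-membered ring with one sulfur atom and two carbon-carbon double bonds. C2-C7 and C4-C8 are those double bonds, and C9 is the methylene carbon between C2 and S6.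

What is the molecule on the right? It is an open chain with sulfur at one end and a methylene group at the other, its atoms running S6, C8, C4, C7, C2, C9.

Which bonds change between the two? S6-C9 breaks, and no new bond joins atoms that were apart on the left. S6-C8 rises to a double bond, C9-C2 rises to a double bond and C7-C4 rises to a double bond. C2-C7 drops to a single bond, and C4-C8 drops to a single bond.

What sits at these atoms? C7 carries a meta-methoxyphenyl group. C2, C4 and C8 each carry one hydrogen, and C9 carries two. S6 carries no substituent.

A reaction energy is the difference between the reactant and the product, each at its lowest located minimum; only the level of the energy changes: the geometries are those of B3LYP-D3(BJ)/def2-SVP; the energies are electronic, in the gas phase. At B3LYP-D3(BJ)/def2-SVP this step's reaction energy is 14.1 kcal/mol; at ωB97M-V/def2-TZVP it is 19.4 kcal/mol; the shift is +5.3 kcal/mol. In this class, with 290 steps counted, the shift has a median of +5.6 kcal/mol, eight of ten from +3.8 kcal/mol to +7.0 kcal/mol; this step is among those counted and lies inside that span. On a further step of the class, the estimate of the reaction energy at ωB97M-V/def2-TZVP is the value at B3LYP-D3(BJ)/def2-SVP plus 5.6 kcal/mol, usually to within 1.8 kcal/mol (how far the span above reaches from its median); such a margin covers the move from one level to the other and says nothing of the error left at the second. Applied to this step, the rule turns 14.1 kcal/mol into 19.7 kcal/mol (plus 5.6 kcal/mol); the value computed at ωB97M-V/def2-TZVP is 19.4 kcal/mol, 0.3 kcal/mol away, inside the margin.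

How often such an estimate holds was counted on some computed cases of the class; for further cases it may hold less often.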